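`CCNCc1cn[cH:4][c:2](-[c:6]2[c:3]3c(-[c:5]4nc5c(F)cc(F)cc5[nH]4)n[nH]c3cc[cH:7]2)[c:1]1C` is case A. Starting at the ethyl end, the chain passes through a nitrogen and a methylene group to a six-membered ring holding one nitrogen, and C2 of that ring is bonded to C6 of a fused pair of six- and five-membered rings, whose five-membered ring holds two adjacent nitrogens and carries, through C5, a benzimidazole with fluorine on its benzene ring. The step, each time, is the passage of two joined aromatic rings through one plane. Around C6-C2 of case A, C1 bears a methyl group, C4 bears a hydrogen, C3 belongs to a fused ring and C7 bears a hydrogen. Energies and coordinates were obtained with a neural network potential named OrbMol v2.

`CCCC[S@@+]([O-])c1sc2nc(-c3nccs3)[cH:15][c:11](-[c:16]3[cH:9]nc(Cl)[n:10]3[CH3:12])[c:14]2c1N` is case B. From the butyl end, the chain reaches a sulfur bearing oxygen, then a five-membered sulfur ring with an amino group, fused to a six-membered ring holding one nitrogen. That ring carries a thiazole, and its C11 is bonded to C16 of an imidazole with chlorine on the carbon between its nitrogens. Next to the axis of case B, C14 belongs to a fused ring, C15 bears a hydrogen, N10 bears a methyl group and C9 bears a hydrogen.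

`CCC[C@H](C)n1c(CC)[n:19][c:22]2c1nc[cH:23][c:17]2-[c:21]1[c:18](C)cc(OC)n[cH:20]1` is case C. From the propyl end, a branched chain reaches a nitrogen of a five-membered ring that carries an ethyl group and holds N19. This ring is fused to a six-membered ring holding one nitrogen, whose C17 is bonded to C21 of a second six-membered ring with one nitrogen and a methoxy group.  Next to the axis of case C, C18 bears a methyl group, C20 bears a hydrogen, C22 belongs to a fused ring and C23 bears a hydrogen.

How do the three barriers rank? The answer starts from the way each axis goes through the plane. At the transition state C3 of case A faces C4 and C7 faces C1, and at the transition state, where C3 of case A meets C4, C5···H4 is down to 2.14 Å. At the transition state the twist of one ring against the other of case A comes to 12°; it is about 70° in the first minimum and about 85° in the second minimum. In the flat form of case B N10 lines up with C15, and C9 with C14, and at the transition state, where N10 of case B meets C15, H12···H15 is down to 2.02 Å. The twist of one ring against the other of case B moves from about 55° through 13° in the transition state to about 65°. Going through the plane brings C22 of case C past C20 and C23 past C18, and where C22 of case C passes C20, N19···H20 closes to 2.05 Å at the saddle. The twist about C17-C21 of case C goes from about 50° in the first minimum to 0° in the transition structure and to about 50° in the second minimum.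

Numbers mean gas-phase electronic energy, counted from the starting minimum. The calculation opens with a climb of 25.1 kcal/mol to the saddle point for case A and continues with a 12.5 kcal/mol barrier for case B. The series ends in a barrier of 5.5 kcal/mol for case C. A single starting conformer stands behind each barrier. Counted from the start, the final form of case A is 1.4 kcal/mol higher. One transition state was computed for each molecule, and more may exist. The end of case B lies at 0.0 kcal/mol against the start, which counts as level, and end minus start of case C comes to 0.0 kcal/mol, and the two count as level. The potential approximates ωB97M-V/def2-TZVPD. Set side by side, these saddle points answer the question. Ranked by rising barrier: case C, case B, case A. The three drawings carry different rings on either side of the axis. These are different molecules, so a gap in barrier need not come from the axis alone.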